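What barrier, what lengths for the forming bonds and what position of the transition state belong to the step `O=C1CC[N+:3](=[CH2:1])[N-:8]1.CC[C:2](C)=[CH2:9]>>CC[C@@:2]1(C)[CH2:1][N:3]2CCC(=O)[N:8]2[CH2:9]1`? On seeing the structures, the forecaster thought that the unsymmetrical alkene would shape the whole step. As drawn, from left to right, this step is a 1,3-dipolar cycloaddition of an azomethine imine to an alkene. Partner A is `[CH2:1]=[N+:3]1CCC(=O)[N-:8]1`, which bears C1, N3 and N8, and partner B is `[CH2:9]=[C:2](C)CC`, which bears C2 and C9. C1 is the methylene end of partner A and N8 is its other end, next to the carbonyl group, while C9 is the terminal methylene of partner B and C2 carries a methyl and an ethyl group. N3 bears the positive formal charge and N8 the negative one. Two bonds form, C1-C2 and N8-C9. C1-N3 drops to a single bond and C2-C9 drops to a single bond. The product is `CC[C@@]1(C)CN2CCC(=O)N2C1`.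

The forecaster reasoned that nothing would block the approach of N8 to the open methylene C9. It expected N8-C9 to be the more developed bond at the transition state. It expected C1-C2 to stay long at the disubstituted carbon C2. The forecaster reasoned that an alkene with no activating group would be a poor electronic match for this dipole. The barrier should then stand above that of a matched pair. The reactive dipole should still temper that barrier. The forecaster concluded that the transition state would sit roughly midway and would be central.

Now the calculated path. The path runs in one stage. The saddle point has a single imaginary frequency of 384i cm-1. How long are the forming bonds there? The optimised structure has C1-C2 at 2.16 Å at the transition state. The forecast of 2.40 Å for C1-C2 was 0.24 Å too long. At the nitrogen end, the same structure has N8-C9 at 2.22 Å. The forecast of 2.15 Å for N8-C9 was 0.07 Å too short, which counts as a hit. For scale, the path ends with C1-C2 at 1.56 Å at the product end of the path and N8-C9 at 1.44 Å.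

Bond orders come next. The bond orders are of Wiberg's kind, in the IAO basis and the charges are IAO charges, at B3LYP-D3(BJ)/def2-SVP. On that scale, the saddle point has C1-C2 with a bond order of 0.40 at the transition state and N8-C9 with a bond order of 0.33. Beside these stand C1-N3 with a bond order of 1.35 and C2-C9 with a bond order of 1.48. In terms of progress, C1-C2 stands at 41% of its change in bond order, and N8-C9 stands at 33% of its change in bond order. The forecast that N8-C9 would be the more developed bond does not hold: C1-C2 is further along. On average the two forming bonds stand at 37% of their change in bond order. As to where the saddle point lies on the path, the blind forecast that the transition state would be central does not hold: the saddle point is early.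

Energies remain. Unless the sentence names something else, read every energy as electronic energy at ωB97M-V/def2-TZVP on geometries from B3LYP-D3(BJ)/def2-SVP in the gas phase and every barrier as measured from the separated molecules. For the step as a whole, the calculation reports a -43.6 kcal/mol reaction energy between the separate, relaxed molecules of the two sides, in electronic energy at ωB97M-V/def2-TZVP//B3LYP-D3(BJ)/def2-SVP in the gas phase. What does it cost to bring the partners into shape? The electronic distortion energy of partner A at B3LYP-D3(BJ)/def2-SVP in the gas phase, 14.6 kcal/mol, is larger than that of partner B, 11.6 kcal/mol. Once distorted, the partners meet with an electronic interaction energy of -16.4 kcal/mol between the two distorted partners at the transition state at B3LYP-D3(BJ)/def2-SVP in the gas phase. Among the frontier orbitals, the gap from the HOMO of partner A to the LUMO of partner B at B3LYP-D3(BJ)/def2-SVP, 6.7 eV, is larger than the gap from the HOMO of partner B to the LUMO of partner A at B3LYP-D3(BJ)/def2-SVP, 5.0 eV. How high is the barrier, then? One set of structures, the saddle point and the minima on both sides as optimised at B3LYP-D3(BJ)/def2-SVP, gives a barrier in electronic energy above the separated molecules in the gas phase of 9.7 kcal/mol at B3LYP-D3(BJ)/def2-SVP, 12.9 kcal/mol at M06-2X/6-311+G(d,p), 15.9 kcal/mol at M06-2X/def2-TZVP, 15.9 kcal/mol at ωB97X-D/def2-TZVP and 14.5 kcal/mol at ωB97M-V/def2-TZVP. The blind forecast of 17.5 kcal/mol for the barrier in electronic energy above the separated molecules at ωB97M-V/def2-TZVP//B3LYP-D3(BJ)/def2-SVP in the gas phase was 3.0 kcal/mol too high.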